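`[BH3-:8][NH3+:5].COC[C:2](c1ccccc1)=[O:3]>>[BH2:8][NH2:5].COC[C@@H:2](c1ccccc1)[OH:3]`

`[BH3-:8][NH3+:5].c1ccc([C:2](C2CC2)=[O:3])cc1>>[BH2:8][NH2:5].c1ccc([C@@H:2](C2CC2)[OH:3])cc1`

The two reactions shown share their class: either one, taken from left to right as drawn, is a transfer of two hydrogens from an amine borane to a carbonyl group.

Single change between the two: the group on C2, a methoxymethyl group in the methoxymethyl member and a cyclopropyl group in the cyclopropyl member. The reacting atoms carry the same labels in both, so one account of the bonds covers the pair.

Left-hand side of each member: the amine borane, with a negative formal charge on B8 and a positive one on N5, plus a ketone whose carbonyl carbon C2 bears a phenyl ring and the varied group. Right-hand side: a neutral boron-nitrogen molecule, with two hydrogens each on B8 and N5 and neither atom charged, plus a secondary alcohol.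

New on the right: H8-C2 and H5-O3. Gone from the left: B8-H8 and H5-N5. C2-O3 drops to a single bond, so O3 is a hydroxyl oxygen on the right and C2 bears four different groups.

The varied group sits directly on C2 on both sides, on an atom whose bonds change. In the methoxymethyl member its methylene carbon is bonded to C2, the ether oxygen stands two bonds from C2, and the methyl carbon three. In the cyclopropyl member one ring carbon is bonded to C2. That group is a three-membered carbon ring.

At neither level is a structure relaxed again: reactants and products stand as optimised at B3LYP-D3(BJ)/def2-SVP; the four reaction energies are electronic energies, computed for the gas phase; for both members the reaction energy is taken between the separate, relaxed molecules of the two sides, right-hand side less left-hand side; lower means further towards the negative; at 1.0 kcal/mol or less apart, two reaction energies are too close to call.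

At B3LYP-D3(BJ)/def2-SVP the reaction energy of the methoxymethyl member is -18.1 kcal/mol and that of the cyclopropyl member -13.1 kcal/mol; the two differ by 5.0 kcal/mol, with the methoxymethyl member the lower.

At ωB97M-V/def2-TZVP the methoxymethyl member shows a reaction energy of -21.3 kcal/mol, the cyclopropyl member one of -16.2 kcal/mol, so that the methoxymethyl member lies 5.1 kcal/mol lower.

Subtracting the methoxymethyl member's reaction energy from the cyclopropyl member's gives the energy of a formal exchange: the cyclopropyl member's reaction forwards, the methoxymethyl member's backwards.

As the level changes, the methoxymethyl member's reaction energy shifts by -3.2 kcal/mol, the cyclopropyl member's by -3.1 kcal/mol; that takes the difference from +5.0 kcal/mol to +5.1 kcal/mol: a change of 0.1 kcal/mol.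

Within the class (271 counted pairs from 249 reactions), the median sizes are 1.7 kcal/mol for the shift of a reaction energy and 0.5 kcal/mol for the change of a difference; in eight pairs out of ten the change stays at 1.3 kcal/mol or less; a lower member is named at B3LYP-D3(BJ)/def2-SVP in 198 pairs; at ωB97M-V/def2-TZVP that member stays lower in 183, gives way in none, and the call is too close in 15; this pair is part of that count.

In the case of one more pair from this class, estimate the difference at ωB97M-V/def2-TZVP by the one at B3LYP-D3(BJ)/def2-SVP; eight times out of ten the two lie within 1.3 kcal/mol; the lower member stays the lower in 183 of 198 pairs that can be ranked; one reaction energy alone shifts by 1.7 kcal/mol in the median, at least double the 0.5 kcal/mol of a difference; agreement between the two settings is counted; the accuracy of either level is a separate matter.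

Carried over unchanged, this pair's difference would be off by 0.1 kcal/mol, within the 1.3 kcal/mol allowed; and the methoxymethyl member keeps the lower reaction energy from B3LYP-D3(BJ)/def2-SVP to ωB97M-V/def2-TZVP.

How often such an estimate holds was counted on some computed cases of the class; for further cases it may hold less often.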